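Question: for the rearrangement `C[Si](C)(C)O[C@H:4]([O:9][CH:5]=[CH2:3])[CH:1]=[CH2:8]>>C[Si](C)(C)O/[CH:4]=[CH:1]\[CH2:8][CH2:3][CH:5]=[O:9]`, how high is the barrier at each of the levels applied to it, and how far does each stand from the level of the geometry?

The bonds change among six atoms: C3, C5, O9, C4, C1 and C8. In the reactant `[CH2:3]=[CH:5][O:9][C@H:4]([CH:1]=[CH2:8])O[Si](C)(C)C` these atoms make an open chain. C3 is doubly bonded to C5, C5 is joined to O9, O9 to C4, C4 to C1, and C1 is doubly bonded to C8. C4 also carries the silyloxy group, which takes no part in the bond changes. The two ends of the chain are the methylene carbons C3 and C8. C3-C8 forms, and O9-C4 breaks. The other four bonds shift with them. C5-O9 rises to a double bond, which gives the aldehyde of the product. C4-C1 rises to a double bond, which gives the silyl enol ether. C3-C5 drops to a single bond, and C1-C8 drops to a single bond. The product is `C[Si](C)(C)O/C=C\CCC=O`. At the saddle point the reacting atoms form a ring of six atoms, in the boat shape.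

The saddle point and the minima on both sides were optimised at B3LYP-D3(BJ)/def2-SVP; every other level is a single point on those geometries. As to the convention, what follows is electronic energy at B3LYP-D3(BJ)/def2-SVP in the gas phase wherever nothing else is named, with each barrier counted from the reactant at its lowest located minimum.

What barrier does each level give for this one saddle point? With the minima and the saddle point in hand, the barrier in electronic energy above the reactant at its lowest located minimum in the gas phase, always with the saddle point and the minima on both sides as optimised at B3LYP-D3(BJ)/def2-SVP, comes to 23.1 kcal/mol at B3LYP-D3(BJ)/def2-SVP, 23.1 kcal/mol at B3LYP-D3(BJ)/6-31G(d), 33.0 kcal/mol at M06-2X/6-31G(d), 26.7 kcal/mol at PBE0-D3(BJ)/def2-SVP and 30.8 kcal/mol at ωB97X-D/def2-SVP.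

What does the step release at the geometry's own level? The calculation finds a reaction energy in electronic energy between the separate, relaxed molecules of the two sides at B3LYP-D3(BJ)/def2-SVP in the gas phase that comes to -18.3 kcal/mol.

How far does each of the other levels stand from the geometry's own? With the same functional and the other basis set, going from B3LYP-D3(BJ)/def2-SVP to B3LYP-D3(BJ)/6-31G(d)//B3LYP-D3(BJ)/def2-SVP, in electronic energy in the gas phase, moves the barrier, counted from the reactant at its lowest located minimum, by 0.1 kcal/mol, which counts as about the same. Next in the order of levels, going from B3LYP-D3(BJ)/def2-SVP to M06-2X/6-31G(d)//B3LYP-D3(BJ)/def2-SVP, in electronic energy in the gas phase, raises the barrier, counted from the reactant at its lowest located minimum, by 9.8 kcal/mol. For the third of them, going from B3LYP-D3(BJ)/def2-SVP to PBE0-D3(BJ)/def2-SVP//B3LYP-D3(BJ)/def2-SVP, in electronic energy in the gas phase, raises the barrier, counted from the reactant at its lowest located minimum, by 3.6 kcal/mol. For the remaining one, going from B3LYP-D3(BJ)/def2-SVP to ωB97X-D/def2-SVP//B3LYP-D3(BJ)/def2-SVP, in electronic energy in the gas phase, raises the barrier, counted from the reactant at its lowest located minimum, by 7.6 kcal/mol.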